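Two bonds have to be made and two have to be broken in `[H]/N=[C:3](/N)[CH3:4].C[N:2](C)[OH:8]>>[H]/N=[C:3](/N)[N+:2](C)(C)[O-:8].[CH4:4]`: N2-C3 and H8-C4 form, while C4-C3 and O8-H8 break. In `[H]/N=[C:3](\[CH3:4])N`, carbon C3 carries a doubly bonded nitrogen with its hydrogen, an amino group and the methyl group of C4. In `C[N:2](C)[OH:8]`, N2 carries two methyl groups and O8, and O8 carries H8. The drawn product `[H]/N=[C:3](/N)[N+:2](C)(C)[O-:8]` keeps the doubly bonded nitrogen and the amino group on C3, and N2 now stands where C4 stood. N2 has four bonds, to C3, to two methyl carbons and to O8, and bears a formal positive charge. O8 has lost H8 and bears a formal negative charge. H8 ends up on C4, and the methyl group leaves as methane, `[CH4:4]`. Read as an exchange, N2 takes the place of C4 on C3, and H8 passes from O8 to C4.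

What stays open is the course of these changes. Where along the stretch in which the bonds change does the transition state lie? Do the four bonds change together or one after the other? How high does the energy stand at the saddle point? The route from the reactant end to the product end can now be followed. The path has a single stage. What follows is electronic energy at B3LYP-D3(BJ)/def2-SVP in the gas phase wherever nothing else is named, with each barrier counted from the complex of the two partners. The bond orders are of Wiberg's kind, in the IAO basis. Four distances are to be watched: N2 to C3 and H8 to C4 for the bonds being made, C4-C3 and O8-H8 for those being broken. At 2% of the stretch of the path in which the bonds change the electronic energy at B3LYP-D3(BJ)/def2-SVP in the gas phase is 32.1 kcal/mol above the complex of the two partners, with N2-C3 at 2.13 Å (bond order 0.17), H8-C4 at 2.05 Å (0.02), C4-C3 at 1.58 Å (0.96), O8-H8 at 0.96 Å (0.83).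

The next thing to locate is the saddle point. Where does it stand among these changes? The transition state lies at 61% of the stretch of the path in which the bonds change, and judged by how far the bond changes have come, the transition state is central. And how high is it? The calculation finds a barrier in electronic energy above the complex of the two partners at B3LYP-D3(BJ)/def2-SVP in the gas phase that comes to 70.3 kcal/mol. Right beside it stands a barrier in electronic energy above the complex of the two partners at ωB97M-V/def2-TZVP//B3LYP-D3(BJ)/def2-SVP in the gas phase that comes to 72.7 kcal/mol.

Each of the four bonds has its own marker along the stretch. For the new link between the two heavy fragments, N2-C3 reaches half of its change at 34% of the stretch of the path in which the bonds change. For the bond that joins the methyl group to the reacting carbon, C4-C3 reaches half of its change at 53% of that stretch. For the two bonds that carry the moving hydrogen, H8-C4 reaches half of its change at 68% of that stretch, and O8-H8 reaches half of its change at 68% of that stretch. As for the sequence, along the path N2-C3 changes before H8-C4, and along the path O8-H8 lags behind N2-C3. Which bonds have come furthest at the saddle point? N2-C3 is further along than C4-C3 at the transition state, and C4-C3 is further along than H8-C4 at the transition state. As for the oxygen side, C4-C3 is further along than O8-H8 at the transition state.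

The same four distances deserve a second look toward the close of the stretch. At 99% of the stretch of the path in which the bonds change the electronic energy at B3LYP-D3(BJ)/def2-SVP in the gas phase is 39.2 kcal/mol above the complex of the two partners, with N2-C3 at 1.60 Å (bond order 0.78), H8-C4 at 1.10 Å (0.87), C4-C3 at 2.61 Å (0.02), O8-H8 at 1.71 Å (0.09). At 99% of that stretch the path is not yet at its end: the energy there lies 19.6 kcal/mol above the minimum at the product end of the path. The calculation gives a 19.6 kcal/mol reaction energy in electronic energy between the minima at the two ends of the path at B3LYP-D3(BJ)/def2-SVP in the gas phase.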